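Let us begin with what the forecaster could see, and what it could not. It saw the two drawn structures, the list of bonds that change, and the question asked. It saw no energy, no distance and no bond order from any calculation. You are in the same position for the next few minutes, so look with me.

The reactant is `[H]/[N:4]=[N+:1](/C)[N:7]([O-:2])[C:9](C)=O` and the product is `C[C:9](=O)[NH:4][N:1](C)[N:7]=[O:2]`. What moves? The acetyl carbon C9 moves. On the reactant side C9 is bonded to N7, the nitrogen that carries the negatively charged oxygen O2. On the product side C9 is bonded to N4, the nitrogen that carries a hydrogen. So N4-C9 forms and C9-N7 breaks. N4 is joined to N1, and N1 is joined to N7, so the reacting atoms N4, N1, N7 and C9 make a ring of four atoms at the transition state. In the drawing the formal charges on N1 and O2 disappear, N1-N4 drops to a single bond, and N7-O2 rises to a double bond.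

How did the forecaster reason from there? The forecaster reasoned that C9 would have to sit between both nitrogens while it is handed over. It expected such a four-membered passage to be costly. It thought two things would ease the cost. The forecaster argued, mistakenly, that the lone pair on N4 should already point roughly toward the carbonyl carbon; in the drawn isomer the hydrogen on N4 lies on that side, and the lone pair points away. It reasoned also that the oxide oxygen would push from within, so that the old bond to C9 should weaken without outside help. The forecaster held that a charged reactant turning into a neutral product should release much energy, and that this should pull the transition state toward the reactant side. Against that, the forecaster thought the small ring would keep both partial bonds stretched and alike in length, with the forming bond expected to be the longer one. Its committed guess for the position was central.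

Now to the calculation, and geometry comes before energy. Where does C9 stand at the saddle point? The calculation gives 2.29 Å for N4-C9 and 1.58 Å for C9-N7 at the transition state. For reference, the path starts with C9-N7 measuring 1.42 Å at the reactant end of the path and it finishes with N4-C9 measuring 1.39 Å at the product end of the path.

How far have the bonds changed? One convention is needed here: by bond order is meant the Wiberg bond order in the IAO basis, by charge the IAO charge, at B3LYP-D3(BJ)/def2-SVP. The calculation finds N4-C9 with a bond order of 0.23 at the transition state and C9-N7 with a bond order of 0.70. Expressed as progress, on average the two forming and breaking bonds stand at 24% of their change in bond order. The other two bonds that change appear as N1-N4 with a bond order of 1.13 and N7-O2 with a bond order of 1.44.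

And the height of the climb? Another convention applies: energies are given in electronic energy at M06-2X/def2-TZVP//B3LYP-D3(BJ)/def2-SVP in the gas phase, unless something else is named, and a barrier is counted from the minimum at the reactant end of the path. The calculation gives a 21.7 kcal/mol barrier in electronic energy above the minimum at the reactant end of the path at M06-2X/def2-TZVP//B3LYP-D3(BJ)/def2-SVP in the gas phase. The step ends with a reaction energy of -35.0 kcal/mol in electronic energy between the minima at the two ends of the path at M06-2X/def2-TZVP//B3LYP-D3(BJ)/def2-SVP in the gas phase.

You can now take the guesses one at a time. On the new bond, the blind forecast of 1.95 Å for N4-C9 at the transition state came out 0.34 Å too short. On the old bond, the forecast of 1.85 Å for C9-N7 came out 0.27 Å too long. On the energy, the blind forecast of 27.0 kcal/mol for the barrier in electronic energy above the minimum at the reactant end of the path at M06-2X/def2-TZVP//B3LYP-D3(BJ)/def2-SVP in the gas phase came out 5.3 kcal/mol too high. On the place of the saddle point along the path, the blind forecast that the transition state would be central does not hold: the transition state is early.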